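In `C[C:4]#[CH:2].C[S:1][OH:8]>>C[C:4](=[CH2:2])[S@:1](C)=[O:8]`, C4 of the alkyne carries a methyl group, C2 next to it carries one hydrogen, and S1 of the sulfenic acid carries a methyl group and O8, with H8 on O8. As drawn, from left to right, this step is a syn addition of a sulfenic acid to an alkyne over five centres, giving the vinyl sulfoxide. Left side: propyne and methanesulfenic acid, two separate molecules. Right side: one molecule, with the methyl group, S1 and C2 all on C4. New on the product side are C2-H8 and C4-S1, and O8-H8 is lost. H8 passes from O8 to C2, and C2 is now a methylene end. C2-C4 is drawn triple on the left, double on the right. The sulfur-oxygen bond is drawn single on the left, double on the right, and S1 is drawn with a defined configuration, carrying its methyl group, C4 and O8. Both levels are run on one set of geometries, from B3LYP-D3(BJ)/def2-SVP; the energies are electronic, in the gas phase; each reaction energy is taken between the separate, relaxed molecules of the two sides. The reaction energy of this step is -25.2 kcal/mol at B3LYP-D3(BJ)/def2-SVP, -31.7 kcal/mol at B3LYP-D3(BJ)/def2-TZVP: the reaction energy shifts by -6.5 kcal/mol. For this class (289 counted steps), the shift has a median of -5.9 kcal/mol, eight of ten from -6.6 kcal/mol to -4.5 kcal/mol; among those counted, this step lies inside that span. Given a further step of the class, take 5.9 kcal/mol off its reaction energy at B3LYP-D3(BJ)/def2-SVP to estimate the one at B3LYP-D3(BJ)/def2-TZVP; the margin is 1.4 kcal/mol, that span's farthest reach from its median; it is the shift's spread that the margin measures: how near either level comes to the true value is another matter. This step by the rule: -25.2 kcal/mol less 5.9 kcal/mol comes to -31.1 kcal/mol; at B3LYP-D3(BJ)/def2-TZVP the calculation gives -31.7 kcal/mol, 0.6 kcal/mol away, inside the margin.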